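Which bonds have to be made and which broken, by their atom labels, in `FC(F)[CH2:7][OH:3].C1CC[C:4](=[O:9])C1>>FC(F)[CH:7]=[O:3].C1CC[CH:4]([OH:9])C1`? As drawn, from left to right, this step is an uncatalysed transfer of two hydrogens from an alcohol to a carbonyl group. Two bonds form, H7-C4 and H3-O9. Two bonds break, H7-C7 and O3-H3. Beside these four, C7-O3 rises to a double bond and C4-O9 drops to a single bond. Which hydrogen goes where? H7 passes from carbon to carbon, from C7 to C4, and H3 passes from oxygen to oxygen, from O3 to O9.

What does each molecule bring to the step? The alcohol is difluoroethanol, `FC(F)[CH2:7][OH:3]`. Its O3 carries H3 and is bonded to C7. C7 carries H7, another hydrogen and a difluoromethyl group, whose carbon bears two fluorines and one hydrogen. Both fluorines sit on that neighbouring carbon and none on C7 itself, and neither carbon-fluorine bond is among the bonds that change.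

The ketone is cyclopentanone, `C1CC[C:4](=[O:9])C1`, a five-membered ring of carbon atoms. C4 is a member of that ring, bonded to two ring methylene carbons and doubly bonded to O9. What do C4 and O9 carry in the ketone? Neither bears a hydrogen.

And what is new in the products? `FC(F)[CH:7]=[O:3]` is difluoroacetaldehyde, an aldehyde in which C7 bears O3 as its carbonyl oxygen and keeps one hydrogen. `C1CC[CH:4]([OH:9])C1` is cyclopentanol, in which C4 now bears the former H7 and O9 has become a hydroxyl oxygen carrying the former H3.

On geometries from B3LYP-D3(BJ)/def2-SVP throughout: electronic energies in the gas phase, with barriers from the separated molecules. This step's barrier is 30.8 kcal/mol at B3LYP/def2-SVP and 25.0 kcal/mol at B3LYP-D3(BJ)/def2-SVP: it moves by -5.8 kcal/mol. Of its class 38 steps are computed alike: for them that move has a median of -4.9 kcal/mol, and eight of ten lie between -7.0 kcal/mol and -4.0 kcal/mol: this step lies inside that span. The barrier at B3LYP/def2-SVP with the class's median added came within 2.1 kcal/mol of the barrier at B3LYP-D3(BJ)/def2-SVP in eight of ten or more of these steps: allow for as much on a next step of the class. This step's own sum, 25.9 kcal/mol, misses its barrier at B3LYP-D3(BJ)/def2-SVP by 0.9 kcal/mol: within the allowance. This step's barrier is better taken from ωB97M-V/def2-TZVP, which on the same geometries gives 35.4 kcal/mol.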